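On seeing the structures, the forecaster thought of a ring closing between two molecules. The step as drawn is `Fc1ccc([C:8]([CH:1]=[CH2:7])=[CH2:4])cc1.FC(F)[CH:3]=[O:9]>>Fc1ccc([C:8]2=[CH:1][CH2:7][C@H:3](C(F)F)[O:9][CH2:4]2)cc1`. As drawn, from left to right, this step is a hetero-Diels-Alder reaction of a diene with a heterodienophile. Partner A is `[CH2:7]=[CH:1][C:8](=[CH2:4])c1ccc(F)cc1`, which bears C1, C4, C7 and C8, and partner B is `[O:9]=[CH:3]C(F)F`, which bears C3 and O9. The forecaster pictured this ring closing in one event with no intermediate.

What can be read off the drawing? In partner A the chain runs C7, C1, C8, C4, with double bonds at C7-C1 and C8-C4, and the fluorophenyl group stands on C8. In partner B the carbonyl joins C3 to O9, and C3 bears the difluoromethyl group. Two bonds form, C7-C3 and C4-O9. C1-C8 rises to a double bond. C7-C1 drops to a single bond, C8-C4 drops to a single bond and C3-O9 drops to a single bond. The ring of the product has six atoms, O9 among them.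

How would the electrons move? The forecaster reasoned that the fluorophenyl group would feed electron density mainly into C4. It reasoned that the difluoromethyl group would make C3 strongly electrophilic. The forecaster judged O9 to be the electron-rich end of the aldehyde. To the forecaster the pairing of C3 with C7 and of C4 with O9 was a mismatch.

What shape should the saddle point have? The forecaster inferred a distinctly asynchronous transition state. C7-C3 should be well advanced, since the charge transfer should occur there. C4-O9 should lag and stay the longer contact. The forecaster pictured both forming bonds as partly developed, and it judged the overall position to be central.

How high should the barrier be? The forecaster reasoned that bringing two molecules together would add to a free-energy barrier. The fluorinated aldehyde was thought to be activated enough to keep the barrier in bounds. The forecaster argued that the mismatch would push it up somewhat.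

Where does the product lie against the start? Energies are given in free energy (low modes after Grimme, 1 M) at ωB97X-D/def2-SVP//B3LYP-D3(BJ)/def2-SVP in the gas phase and a barrier is counted from the separated molecules, unless something else is named. Between the two ends stands a reaction energy of -23.1 kcal/mol in free energy (low modes after Grimme, 1 M) between the separate, relaxed molecules of the two sides at ωB97X-D/def2-SVP//B3LYP-D3(BJ)/def2-SVP in the gas phase.

What does the climb cost? Each partner pays for its new shape, and the electronic distortion energy of partner B at B3LYP-D3(BJ)/def2-SVP in the gas phase, 13.1 kcal/mol, is smaller than that of partner A, 22.9 kcal/mol. Set against that cost is an electronic interaction energy of -23.9 kcal/mol between the two distorted partners at the transition state at B3LYP-D3(BJ)/def2-SVP in the gas phase. The 22.9 kcal/mol of electronic energy to distort partner A, the 13.1 kcal/mol of electronic energy to distort partner B and the electronic interaction energy of -23.9 kcal/mol between them add up to the barrier of 12.1 kcal/mol in electronic energy above the separated molecules at B3LYP-D3(BJ)/def2-SVP in the gas phase. For the whole step the calculation arrives at a barrier that comes to 30.2 kcal/mol in free energy (low modes after Grimme, 1 M) above the separated molecules at ωB97X-D/def2-SVP//B3LYP-D3(BJ)/def2-SVP in the gas phase. The blind forecast of 28.0 kcal/mol for the barrier in free energy (low modes after Grimme, 1 M) above the separated molecules at ωB97X-D/def2-SVP//B3LYP-D3(BJ)/def2-SVP in the gas phase lies 2.2 kcal/mol under the calculated value.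

Where does the carbon-carbon contact stand? The optimised structures place C7-C3 at 1.54 Å at the product end of the path and C7-C3 at 2.05 Å at the transition state. The forecast of 2.05 Å for C7-C3 is exactly the calculated value and counts as a hit.

And the carbon-oxygen contact? This bond has C4-O9 at 1.42 Å at the product end of the path and C4-O9 at 2.07 Å at the transition state. The forecast of 2.35 Å for C4-O9 is 0.28 Å longer than the calculated value.

Which orbitals face each other across the partners? The gap from the HOMO of partner A to the LUMO of partner B at B3LYP-D3(BJ)/def2-SVP, 4.3 eV, is smaller than the gap from the HOMO of partner B to the LUMO of partner A at B3LYP-D3(BJ)/def2-SVP, 6.6 eV. By bond order is meant the Wiberg bond order in the IAO basis, by charge the IAO charge, at B3LYP-D3(BJ)/def2-SVP. What passes between the partners at the saddle point? Here partner A has given up 0.24 e of charge at the transition state, and partner B has taken up 0.24 e of charge at the transition state.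

How far have the bonds come? The bond order of C4-O9 at the transition state, 0.33, is smaller than that of C7-C3, 0.45. C7-C3 has made 45% of its change in bond order at the transition state, and C4-O9 has made 34% of its change in bond order. On average the two forming bonds stand at 40% of their change in bond order. In partner A the saddle point carries a C1-C8 bond order of 1.35, a C7-C1 bond order of 1.43 and a C8-C4 bond order of 1.46. Partner B keeps a C3-O9 bond order of 1.46. Across the pair stands a synchronicity of 0.86 at the transition state. Along the path the bonds change in one stage. The blind forecast that the transition state would be central does not hold: the saddle point is early.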